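What happens to the boron in this molecule, and how high is the climb?

Begin with the drawing: `F/[CH:6]=[CH:2]/[CH2:3][B:5]1OCCO1>>F[C@@H:6]([CH:2]=[CH2:3])[B:5]1OCCO1`. On the left, C6 bears the fluorine and is double-bonded to C2. C3 is a methylene group between C2 and B5, and B5 carries two ring oxygen atoms. On the right, B5 and the fluorine both sit on C6, and C2 and C3 form a terminal double bond. Reading across, B5-C3 breaks and B5-C6 forms, while C2-C6 drops to a single bond and C3-C2 rises to a double bond.

The step drawn here, read from left to right, is a 1,3-borotropic shift of an allylboron compound.

Now let us reason from the structures, as the forecaster did. The forecaster reasoned that no intermediate was plausible, so the path should run in a single stage through one transition state. It expected B5-C6 and B5-C3 to change in step. The forecaster reasoned that the two oxygen atoms would make boron a weak acceptor, and that this should raise the barrier. It thought that the fluorine on C6 would disfavour the forming bond. The forecaster judged that the step would be uphill, and that the transition state should therefore lie late. The forecaster concluded that the weak acceptor and the intrinsic ease of the shift should balance in one figure for the barrier.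

Now for the path: what follows is electronic energy at B3LYP-D3(BJ)/def2-SVP in the gas phase wherever nothing else is named, with each barrier counted from the minimum at the reactant end of the path. Charges are IAO charges and bond orders are Wiberg bond orders in the IAO basis.

Take B5 and its two carbons, C3 and C6: 27% into the stretch of the path in which the bonds change, the electronic energy at B3LYP-D3(BJ)/def2-SVP in the gas phase stands at 33.6 kcal/mol above the minimum at the reactant end of the path; B5-C6 is 2.17 Å long (bond order 0.20), B5-C3 is 1.61 Å long (0.83).

Where does the transition state lie? The transition state lies at 53% of the stretch of the path in which the bonds change.

How high is that point? The calculation finds a barrier in electronic energy above the minimum at the reactant end of the path at ωB97M-V/def2-TZVP//B3LYP-D3(BJ)/def2-SVP in the gas phase that comes to 46.5 kcal/mol. Beside it stands a barrier in electronic energy above the minimum at the reactant end of the path at B3LYP-D3(BJ)/def2-SVP in the gas phase that comes to 47.3 kcal/mol. The blind forecast of 32.0 kcal/mol for the barrier in electronic energy above the minimum at the reactant end of the path at B3LYP-D3(BJ)/def2-SVP in the gas phase lies 15.3 kcal/mol under the calculated value. The blind forecast that the transition state would be late does not hold: judged by how far the bond changes have come at the transition state, 54% on average (under 40% early, over 60% late), the transition state is central; the per cent of the stretch says where it lies on the way, which is another measure.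

Do B5-C6 and B5-C3 change together or one after the other? B5-C6 and B5-C3 are about equally far along at the transition state. B5-C6 is half changed at 50% of the stretch of the path in which the bonds change, and B5-C3 is half changed at 52% of that stretch. On the sequence of the two bonds, the blind forecast that the two bonds would change together along the path is left without a verdict here. Turning to the shape of the path, the forecast that the path would run in one stage holds: the path has a single stage.

Look again at B5 with C3 and C6: 76% into the stretch of the path in which the bonds change, the electronic energy at B3LYP-D3(BJ)/def2-SVP in the gas phase stands at 38.1 kcal/mol above the minimum at the reactant end of the path; B5-C6 is 1.61 Å long (bond order 0.80), B5-C3 is 2.22 Å long (0.20).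

At 76% of that stretch the path is not yet at its end: the energy there lies 32.2 kcal/mol above the minimum at the product end of the path. The calculation gives a 5.9 kcal/mol reaction energy in electronic energy between the minima at the two ends of the path at B3LYP-D3(BJ)/def2-SVP in the gas phase.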